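`CC(C)[C:5](C(C)C)=[C:4]=O.[CH:3]#[CH:9]`

One position varies here: the group on C5, and the groups tried there are isopropyl, ethyl, propyl, fluoro and trifluoromethyl. Each member carries two copies of its group on that carbon. The reaction, drawn for the isopropyl member, is `CC(C)[C:5](C(C)C)=[C:4]=O.[CH:3]#[CH:9]>>CC(C)[C:5]1(C(C)C)[C:4](=O)[CH:3]=[CH:9]1`. The partner is always `C#C`. The product `CC(C)C1(C(C)C)C=CC1=O` has a four-membered ring with one ketone carbon in it.

Shared by all five: C5-C9 and C4-C3 form. C5-C4 drops to a single bond. C3-C9 is drawn triple in the reactant and double in the product. C3 and C9 each keep their one hydrogen, and the oxygen stays on C4 throughout. In the product, C5 holds C4, C9 and its two groups.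

What differs sits directly on C5, which is one of the reacting atoms. As drawn, the members fall into three sets. In the first, C5 bears two alkyl chains, straight in `CC[C:5](=[C:4]=O)CC` and `CCC[C:5](=[C:4]=O)CCC`, branched in `CC(C)[C:5](=[C:4]=O)C(C)C`. In the second, `O=[C:4]=[C:5](C(F)(F)F)C(F)(F)F`, C5 is again joined to carbon, but each of those carbons holds three fluorines. In the third, `O=[C:4]=[C:5](F)F`, fluorine is joined straight to C5.

How high is the climb in each case? Ground rule for these notes: the level is ωB97M-V/def2-TZVP//B3LYP-D3(BJ)/def2-SVP in the gas phase and the energies are given in electronic energy, unless something else is named; a barrier is counted from the separated molecules. Within the alkyl set, the barrier in electronic energy above the separated molecules at ωB97M-V/def2-TZVP//B3LYP-D3(BJ)/def2-SVP in the gas phase for the isopropyl member, 33.6 kcal/mol, and that for the ethyl member, 32.9 kcal/mol, are about the same. The propyl chains give a 33.6 kcal/mol barrier in electronic energy above the separated molecules at ωB97M-V/def2-TZVP//B3LYP-D3(BJ)/def2-SVP in the gas phase for the propyl member. Moving to the groups with fluorine, the calculation has a 32.5 kcal/mol barrier in electronic energy above the separated molecules at ωB97M-V/def2-TZVP//B3LYP-D3(BJ)/def2-SVP in the gas phase for the trifluoromethyl member. The lowest barrier in electronic energy above the separated molecules at ωB97M-V/def2-TZVP//B3LYP-D3(BJ)/def2-SVP in the gas phase in the series is 11.1 kcal/mol, for the fluoro member. Across the five members there is a range of 22.5 kcal/mol between the lowest and the highest value of the barrier in electronic energy above the separated molecules at ωB97M-V/def2-TZVP//B3LYP-D3(BJ)/def2-SVP in the gas phase in the series.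

What else changes from member to member? Take the energy of the whole reaction next. Here, in rising order of the reaction energy in electronic energy between the separate, relaxed molecules of the two sides at ωB97M-V/def2-TZVP//B3LYP-D3(BJ)/def2-SVP in the gas phase: the fluoro member, -72.0 kcal/mol; the ethyl member, -43.7 kcal/mol; the propyl member, -42.3 kcal/mol, and the isopropyl member, -42.2 kcal/mol, and the trifluoromethyl member, -41.8 kcal/mol, about the same.

Now the bonds at the transition state, with a definition to keep in mind: by bond order is meant the Wiberg bond order in the IAO basis, at B3LYP-D3(BJ)/def2-SVP. How far have the two new bonds come in each member? On average the two forming bonds stand at 23% of their change in bond order at the transition state of the fluoro member, and the transition state of the fluoro member is early. On average the two forming bonds stand at 43% of their change in bond order at the transition state of the trifluoromethyl member, and the transition state of the trifluoromethyl member is central. For the alkyl set, on average the two forming bonds stand at 42% of their change in bond order at the transition state of the ethyl member, on average the two forming bonds stand at 42% of their change in bond order at the transition state of the propyl member, and on average the two forming bonds stand at 42% of their change in bond order at the transition state of the isopropyl member.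

Which of the two new bonds has come further? At the transition state of the fluoro member, C5-C9 is less advanced than C4-C3. At the transition state of the trifluoromethyl member, C4-C3 is further along than C5-C9. C4-C3 is further along than C5-C9 at the transition state of the ethyl member, C4-C3 is further along than C5-C9 at the transition state of the propyl member, and at the transition state of the isopropyl member, C5-C9 is less advanced than C4-C3.

Next, the actual distances, one bond at a time. For the bond at the ketone carbon, in rising order of the length of C4-C3 at the transition state: the ethyl member, 1.68 Å, and the isopropyl member, 1.68 Å, and the propyl member, 1.68 Å, and the trifluoromethyl member, 1.68 Å, about the same; the fluoro member, 1.95 Å. For the bond at the carbon that carries the varied group, in rising order of the length of C5-C9 at the transition state: the trifluoromethyl member, 2.55 Å; the fluoro member, 2.75 Å; the isopropyl member, 2.80 Å, and the propyl member, 2.81 Å, and the ethyl member, 2.83 Å, about the same.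

Does the barrier go along with the C5-C9 distance?

Among the five members, in five of the six pairs that differ in both, the lower barrier in electronic energy above the separated molecules at ωB97M-V/def2-TZVP//B3LYP-D3(BJ)/def2-SVP in the gas phase goes with the shorter C5-C9 distance at the transition state, in the other one with the longer.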